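How far apart do two kinds of calculation put the barrier of this step, and what do I allow for on a next step of the same kind?

Begin with the drawing and the groups at its reacting atoms: `C[C:2]([CH:5]=[CH2:8])=[CH2:6].O=C1C[C:4](=[CH2:7])C(=O)O1>>C[C:2]1=[CH:5][CH2:8][C@@:4]2(CC(=O)OC2=O)[CH2:7][CH2:6]1`. As drawn, from left to right, this step is a Diels-Alder reaction.

The left-hand molecule, `[CH2:8]=[CH:5][C:2](=[CH2:6])C`, is a diene with four reacting carbons in a row: C6, C2, C5, C8. C6 and C8 are methylene ends, and C5 bears one hydrogen. C2 carries the methyl group, the one substituent on the diene, and stands next to C6.

The other molecule, `[CH2:7]=[C:4]1CC(=O)OC1=O`, is a cyclic anhydride, a five-membered ring of four carbons and one oxygen. Its reacting double bond is C4-C7: C4 is a ring atom, and C7, a methylene end, stands outside the ring. C4 has a carbonyl carbon of the anhydride on one side and a ring methylene on the other, and the second carbonyl group lies beyond that ring methylene.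

Two bonds form. C8-C4 forms between the methylene end C8 and the ring atom C4, and C6-C7 forms between two methylene ends. At the saddle point the reacting atoms form a ring of six atoms, and the shape is endo. C4-C7 drops to a single bond, C8-C5 drops to a single bond, C2-C6 drops to a single bond, and C5-C2 rises to a double bond.

The product, `C[C:2]1=[CH:5][CH2:8][C@:4]2([CH2:7][CH2:6]1)CC(=O)OC2=O`, holds a new six-membered carbon ring whose one double bond joins C2 and C5, with the methyl group on C2. C6, C7 and C8 are now ring methylene groups. C4 bears four carbon neighbours and is the spiro atom shared by the new ring and the anhydride ring.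

On geometries from B3LYP-D3(BJ)/def2-SVP throughout: electronic energies in the gas phase, with barriers from the separated molecules.

-10.3 kcal/mol: by so much this step's barrier moves from B3LYP/def2-SVP, 18.4 kcal/mol, to B3LYP-D3(BJ)/def2-SVP, 8.1 kcal/mol.

Over 3,831 steps of the class, computed alike, that change has a median of -10.5 kcal/mol; its middle eight tenths run from -12.3 kcal/mol to -9.0 kcal/mol: this step lies inside that span.

What to allow for on a next step of this class computed alike: 1.8 kcal/mol around the barrier at B3LYP/def2-SVP with the class's median added, as in eight of ten or more of these steps.

On this step itself 18.4 kcal/mol with the median added gives 7.9 kcal/mol, 0.2 kcal/mol from the 8.1 kcal/mol at B3LYP-D3(BJ)/def2-SVP: within that allowance.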